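In the diene `Br[C:1]([CH:7]=[CH2:4])=[CH2:9]`, a bromine atom sits on C1, an inner carbon of the four-carbon chain C9, C1, C7, C4. C1 is double-bonded to the methylene end C9 and single-bonded to C7, which bears one hydrogen and is double-bonded to the other methylene end, C4. The two chain ends carry hydrogen alone; the bromine-bearing carbon is bonded directly to C9 and is separated from C4 by C7. The alkene `CO/[CH:6]=[CH:5]/C=O` is drawn as the E isomer. Each of its double-bond carbons holds one hydrogen and one substituent: a methoxy group, attached through its oxygen, on C6, and a formyl group, attached through its carbon, on C5.

The diene's ends join the alkene's carbons in one step. C4-C6 forms between the methylene end C4 and the methoxy-bearing C6, and C9-C5 forms between the methylene end C9 and the formyl-bearing C5. C4-C7 drops to a single bond, C1-C9 drops to a single bond, C6-C5 drops to a single bond, and C7-C1 rises to a double bond. At the transition state the reacting atoms form a ring of six atoms, on an exo path with the diene s-cis.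

The product `CO[C@H:6]1[CH2:4][CH:7]=[C:1](Br)[CH2:9][C@@H:5]1C=O` is a cyclohexene whose six-membered ring runs C6, C4, C7, C1, C9, C5. The bromine stays on C1, now a carbon of the ring's double bond, and C7 keeps its hydrogen. The methoxy group stays on C6, beside the ring methylene C4, and the formyl group stays on C5, beside the ring methylene C9, as a substituent outside the ring. C5 and C6 remain neighbours and are drawn as stereocentres. C9 alone separates the formyl-bearing carbon from the bromine-bearing carbon.

A card of this reaction's class is counted over 50 reactions that we have computed ourselves, each with a path that joins its two ends; each is, as drawn, a Diels-Alder reaction; all of them are computed here along the path that puts the dienophile's carbonyl, cyano or nitro group exo (away from the diene's inner carbons) and places the carbon that bears it 1,3 to the diene's substituted carbon on the new ring, and pair a 2-substituted open-chain diene with an (E)-1,2-disubstituted alkene. A barrier counts from the separated molecules; all energies are electronic, at ωB97M-V/def2-TZVP//B3LYP-D3(BJ)/def2-SVP in the gas phase. The card's barriers have a median of 19.4 kcal/mol; eight of ten lie between 16.4 kcal/mol and 24.2 kcal/mol. With each member left out in turn, the median of the others misses its barrier by 2.6 kcal/mol on the mean and comes within two kcal/mol for 54% of them. For this reaction the estimate, the median of the other members, is 19.3 kcal/mol. Its calculated barrier is 23.8 kcal/mol. That lies inside the span of the card's middle eight tenths. The estimate came out 4.5 kcal/mol too low, a miss larger than the card's mean error of 2.6 kcal/mol. At the saddle point, C4-C6 measures 2.07 Å to 2.18 Å in eight of ten of the card's reactions, 2.13 Å by the card's estimate and 2.06 Å in the calculation; C9-C5 measures 2.26 Å to 2.47 Å in eight of ten of the card's reactions, 2.38 Å by the card's estimate and 2.32 Å in the calculation. The saddle point is central, judged by how far the bond changes have come.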